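`CCCC[c:5]1[n:1][n:7][n:9](C)[n:3]1>>CCCC[C:5]#[N+:3][N-:9]C.[N:1]#[N:7]`

`CCOC(=O)C[c:5]1[n:1][n:7][n:9](C)[n:3]1>>CCOC(=O)C[C:5]#[N+:3][N-:9]C.[N:1]#[N:7]`

Each of the two reactions drawn here, read from left to right, is a loss of dinitrogen from a 2-substituted tetrazole to a nitrile imine.

One group is all that differs: the propyl member has a propyl group on the methylene carbon attached to ring carbon C5, and the ethoxycarbonyl member has an ethoxycarbonyl group on that same methylene carbon. Each reactant is a five-membered ring of one carbon and four nitrogens, connected in the order C5, N1, N7, N9, N3 and back to C5. N9 carries a methyl group. For both members, the bonds to note are these: C5-N1 and N9-N7 break, and no bond forms between atoms that start apart. C5-N3 is a ring bond in the reactant and is drawn triple in the product. N7-N1 is a ring bond in the reactant and is drawn triple in dinitrogen. N3-N9 stays, with a positive formal charge on N3 and a negative one on N9 in the product. Keep the position straight: the changed group sits not on a reacting atom but on a neighbour of one, because the methylene carbon stands between it and C5, the atom that loses a ring bond. Each member gives dinitrogen, from N1 and N7, and a nitrile imine that keeps the substituted methylene carbon on C5 and the methyl group on N9.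

Both media are asked on one set of geometries, optimised in the gas phase; the barriers are told in electronic energy, all of them at B3LYP-D3(BJ)/def2-SVP; a gap is called only where it is larger than 1.0 kcal/mol; either member's barrier starts from the reactant at its lowest located minimum.

For the propyl member the barrier in the gas phase is 44.0 kcal/mol, for the ethoxycarbonyl member it is 44.7 kcal/mol; with 0.7 kcal/mol between the two, the barriers are too close to call.

The propyl member comes to a barrier of 45.7 kcal/mol in a conductor-like polarizable continuum model of toluene, the ethoxycarbonyl member to one of 46.8 kcal/mol; the gap is 1.1 kcal/mol, and the lower barrier is the propyl member's.

The barriers move by +1.7 kcal/mol for the propyl member and by +2.1 kcal/mol for the ethoxycarbonyl member between the gas phase and the conductor-like model of toluene; taken as the ethoxycarbonyl member's barrier less the propyl member's, the gap is +0.7 kcal/mol in the gas phase and +1.1 kcal/mol in the conductor-like model of toluene, a move of 0.4 kcal/mol.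

Among 46 counted pairs that 46 reactions of the class form, the median size of a barrier's move is 1.7 kcal/mol, that of a gap's move 0.2 kcal/mol; 0.7 kcal/mol or less holds for eight of ten gaps; 30 of the pairs have a gap that is called in the gas phase: in the conductor-like model of toluene the order is kept in 27 of these, turned round in none and too close to call in 3; this pair is among those counted.

Where a further pair of the class comes in, the estimate of the gap in the conductor-like model of toluene is the gap in the gas phase, to within 0.7 kcal/mol in eight cases of ten; a single barrier is another matter: its median move, 1.7 kcal/mol, is at least twice the gap's, 0.2 kcal/mol; what is counted is how the change of medium carries through a pair, not the error of the continuum model.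

For this pair the gap's move is 0.4 kcal/mol: within the 0.7 kcal/mol of eight in ten; too close to call in the gas phase, the pair's order is called in the conductor-like model of toluene: the propyl member has the lower barrier.

How often such an estimate holds was counted on some computed cases of the class; for further cases it may hold less often.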